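The forecaster could see the drawn structures, the bonds that change, the method and the medium. It could see no energy, no distance and no bond order from the calculation. I read this as somebody who makes molecules and wants to know what the numbers say about one unusual step.

The reactant is `C/C(N)=C(/C)ON`, with labels `C/[C:1]([O:2]N)=[C:9](\N)[CH3:3]`. C1 and C9 are the two carbons of the double bond. C1 bears the oxygen O2, which in turn bears an amino group. C9 bears an amino group of its own and the methyl carbon C3. On the product side stand two molecules, `C[C:1]#[C:9]N` and `[CH3:3][O:2]N`. Setting the drawings side by side, C3-O2 forms, C3-C9 breaks and C1-O2 breaks. In the alkyne product C1 and C9 are drawn with a triple bond between them. The reacting atoms C1, O2, C3 and C9 make up a ring of four atoms at the saddle point.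

The forecaster reasoned that this is a shift of a saturated methyl group to a neighbouring position, joined to an elimination. It thought that such a shift through four centres would be electronically disfavoured. The forecaster argued that the methyl carbon would have to bridge two atoms with a single lobe, and that both breaking bonds would be strong single bonds to carbon. In the forecaster's view the two amino groups would do nothing to support a bridging methyl group. It concluded that the barrier should stand above those of six-centre steps. For the geometry, the forecaster expected partial bonding on all three reacting contacts. It expected C1-O2 to be stretched, and it expected C3-C9 to be stretched further since it pictured the methyl group between two centres. The forecaster judged that the transition state would be central.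

Now the geometry that the calculation gives. The saddle point shows C3-O2 at 1.99 Å and C3-C9 at 2.24 Å and C1-O2 at 1.88 Å at the transition state. To read these distances as bonding, a convention is needed: charges are IAO charges and bond orders are Wiberg bond orders in the IAO basis, at B3LYP-D3(BJ)/def2-SVP on the data set's geometries. The calculation gives C3-O2 with a bond order of 0.47 at the transition state, and for the carbon-carbon bond of the alkene it gives C1-C9 with a bond order of 2.17. On the two breaking bonds: the bond order of C3-C9 at the transition state, 0.40, and that of C1-O2, 0.41, are about the same. On how far each has come: C3-C9 has made 60% of its change in bond order at the transition state, and C1-O2 has made 58% of its change in bond order. For the new bond, C3-O2 has made 48% of its change in bond order. Over all of them, the three forming and breaking bonds have made 55% of their change in bond order on average. The calculation also gives a synchronicity of 0.93 at the transition state. The methyl carbon and the oxygen carry the charge in the ring: the calculation puts -0.30 e on C3 at the transition state and -0.32 e on O2.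

The next question is how high this saddle point stands. A word on convention: unless something else is named, an energy here is an electronic energy at B3LYP-D3/TZVP in the gas phase, and a barrier is counted from the reactant as the data set optimised it on its own. The RGD1 data set reports no path followed from this saddle point at a DFT level; it assigned the saddle point to this reaction with a trained classifier; the energies, at B3LYP-D3/TZVP, are the set's own, and the bond orders and charges are ours, at B3LYP-D3(BJ)/def2-SVP on the set's geometries. For the forward step the calculation gives a 111.9 kcal/mol barrier in electronic energy at B3LYP-D3/TZVP in the gas phase (above the reactant as the data set optimised it on its own). Between the two sides it gives a reaction energy in electronic energy at B3LYP-D3/TZVP in the gas phase (between the molecules of the two sides, each as the data set optimised it on its own) that comes to 44.9 kcal/mol. For the back reaction it gives a reverse barrier of 67.0 kcal/mol in electronic energy at B3LYP-D3/TZVP in the gas phase (above the separate products, each as the data set optimised it on its own).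

That leaves the forecast, item by item. On the barrier: the blind forecast of 68.0 kcal/mol for the barrier in electronic energy at B3LYP-D3/TZVP in the gas phase (above the reactant as the data set optimised it on its own) was 43.9 kcal/mol too low. On the carbon-carbon bond to the methyl group: the blind forecast of 2.15 Å for C3-C9 at the transition state was 0.09 Å too short, which counts as a hit. On the carbon-oxygen bond that breaks: the forecast of 1.98 Å for C1-O2 was 0.10 Å too long, which counts as a hit. On the look of the transition state: the blind forecast that the transition state would be central holds: this is a central transition state.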